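The bonds to be made in `CCC[C:7]#[N+:8][S-:3].N#CC[N:5]=[CH2:4]>>CCC[C:7]1=[N:8][S:3][N:5](CC#N)[CH2:4]1` are C7-C4 and S3-N5. Nothing is drawn as breaking outright. C4-N5 drops to a single bond, and C7-N8, a triple bond on the left, stands as a double bond on the right. The partner `CCC[C:7]#[N+:8][S-:3]` carries a formal positive charge on N8 and a formal negative charge on S3; the other partner, `[CH2:4]=[N:5]CC#N`, brings its double bond between C4 and N5. Read around the product `CCC[C:7]1=[N:8][S:3][N:5](CC#N)[CH2:4]1`, the atoms run C7, N8, S3, N5, C4 and back to C7, a five-membered ring with the propyl chain on C7 and the cyanomethyl group on N5.

The step drawn here, read from left to right, is a 1,3-dipolar cycloaddition of a nitrile sulfide to an imine. This way round is one of two ways in which these two partners could add; calculation alone does not settle which way such partners take in an experiment.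

A sceptic asks next what a barrier for this step is worth. Any such number belongs to a level. What has to be known, then, is where the structures came from and what was evaluated on them. The saddle point and the minima on both sides were optimised at B3LYP-D3(BJ)/def2-SVP, and each other level is a single point on those geometries. How high is the barrier at the geometry's own level? What does each single point give for the same structures? How far does each stand from the geometry's own value?

Energies are given in electronic energy at B3LYP-D3(BJ)/def2-SVP in the gas phase and a barrier is counted from the separated molecules, unless something else is named. The geometry's own level brings a barrier that comes to 5.6 kcal/mol in electronic energy above the separated molecules at B3LYP-D3(BJ)/def2-SVP in the gas phase. Exchange the functional and keep the basis set, and the single point carries a barrier that comes to 10.3 kcal/mol in electronic energy above the separated molecules at ωB97X-D/def2-SVP//B3LYP-D3(BJ)/def2-SVP in the gas phase. The basis set changes next, and the calculation yields a barrier that comes to 13.8 kcal/mol in electronic energy above the separated molecules at ωB97X-D/def2-TZVP//B3LYP-D3(BJ)/def2-SVP in the gas phase. The third basis set on that functional brings a barrier that comes to 13.0 kcal/mol in electronic energy above the separated molecules at ωB97X-D/6-311+G(d,p)//B3LYP-D3(BJ)/def2-SVP in the gas phase.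

The two ends of the step need their own number, since a barrier alone leaves open what lies beyond the saddle point. The geometry's own level assigns a reaction energy of -30.7 kcal/mol in electronic energy between the separate, relaxed molecules of the two sides at B3LYP-D3(BJ)/def2-SVP in the gas phase. The first of the single points assigns a reaction energy of -35.8 kcal/mol in electronic energy between the separate, relaxed molecules of the two sides at ωB97X-D/def2-SVP//B3LYP-D3(BJ)/def2-SVP in the gas phase. The second comes with a reaction energy of -33.7 kcal/mol in electronic energy between the separate, relaxed molecules of the two sides at ωB97X-D/def2-TZVP//B3LYP-D3(BJ)/def2-SVP in the gas phase. The third comes with a reaction energy of -32.4 kcal/mol in electronic energy between the separate, relaxed molecules of the two sides at ωB97X-D/6-311+G(d,p)//B3LYP-D3(BJ)/def2-SVP in the gas phase.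

A reader handed one of these barriers still has to ask what separates it from the geometry's own value. Take the levels in the same order. Set against B3LYP-D3(BJ)/def2-SVP, ωB97X-D/def2-SVP//B3LYP-D3(BJ)/def2-SVP raises the barrier, counted from the separated molecules, by 4.7 kcal/mol; both barriers are in electronic energy in the gas phase. Next, set against B3LYP-D3(BJ)/def2-SVP, ωB97X-D/def2-TZVP//B3LYP-D3(BJ)/def2-SVP raises the barrier, counted from the separated molecules, by 8.2 kcal/mol; both barriers are in electronic energy in the gas phase. Then, set against B3LYP-D3(BJ)/def2-SVP, ωB97X-D/6-311+G(d,p)//B3LYP-D3(BJ)/def2-SVP raises the barrier, counted from the separated molecules, by 7.4 kcal/mol; both barriers are in electronic energy in the gas phase.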